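What is left of the old silicon-carbon bond, and what exists of the new one, at the top of the climb in this step? The step as drawn is `F/[CH:1]=[CH:8]/[CH2:5][SiH3:4]>>F[C@H:1]([CH:8]=[CH2:5])[SiH3:4]`. As drawn, from left to right, this step is a 1,3-silyl shift of an allylsilane.

Read the two sides atom by atom. In the reactant Si4 sits on C5, and C5 is joined to C8, which is double-bonded to C1; the fluorine stands on C1. In the product C1 carries the fluorine, a hydrogen, Si4 and C8. Si4-C1 forms and Si4-C5 breaks. C8-C1 drops to a single bond, and C5-C8 rises to a double bond. Three things have to be known: how the silicon stands between C1 and C5 at the saddle point, how much bond each contact holds there, and what the climb costs.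

Which contact is the shorter one? Si4-C1 at the transition state, 2.29 Å, is shorter than Si4-C5, 2.34 Å. For comparison, the ends of the path have Si4-C5 measuring 1.90 Å at the reactant end of the path and Si4-C1 measuring 1.92 Å at the product end of the path.

Does a length say how much bond is there? For that, orders are needed. In what comes next, bond orders are Wiberg bond orders in the IAO basis and charges are IAO charges, at B3LYP-D3(BJ)/def2-SVP. The optimised saddle point has an Si4-C1 bond order of 0.27 at the transition state beside an Si4-C5 bond order of 0.25. Counted against both ends of the path, Si4-C1 has made 29% of its change in bond order, while Si4-C5 has made 75% of its change in bond order. At the transition state, Si4-C5 is further along than Si4-C1.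

And the chain between them? The same structure has a C5-C8 bond order of 1.28 at the transition state and a C8-C1 bond order of 1.27.

Does the silicon carry a different charge at the saddle point than in the reactant? The calculation pairs a charge of 0.63 e on Si4 at the reactant end of the path with a charge of 0.74 e on Si4 at the transition state. For the carbon receiving the silicon, the same comparison sets a charge of 0.14 e on C1 at the reactant end of the path beside a charge of 0.00 e on C1 at the transition state.

Where does the saddle point lie between reactant and product? On average the two forming and breaking bonds stand at 52% of their change in bond order, and the saddle point is central. Is there a stopping place on the way? The path runs in one stage.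

Now the cost. For the energies, barriers are counted from the reactant at its lowest located minimum; unless something else is named they are given in electronic energy, in the gas phase, at ωB97M-V/def2-TZVP//B3LYP-D3(BJ)/def2-SVP. How high is the climb? The calculation gives a 53.4 kcal/mol barrier in electronic energy above the reactant at its lowest located minimum at ωB97M-V/def2-TZVP//B3LYP-D3(BJ)/def2-SVP in the gas phase. And where does the step end? The product side comes with a reaction energy of 5.1 kcal/mol in electronic energy between the separate, relaxed molecules of the two sides at ωB97M-V/def2-TZVP//B3LYP-D3(BJ)/def2-SVP in the gas phase.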